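What the forecaster had: the two structures, the bonds that change, the level, the medium and the question. What it lacked: any energy, any length, any orbital, any charge from the calculation.

The step as drawn: `C[C:7](C)=[N+:3]=[N-:4].C1COC([C:5]#[CH:2])O1>>C[C:7]1(C)[N:3]=[N:4][C:5](C2OCCO2)=[CH:2]1`. The step drawn here, read from left to right, is a 1,3-dipolar cycloaddition of a diazo compound to an alkyne. Partner A is `C[C:7](C)=[N+:3]=[N-:4]`, which bears N3, N4 and C7, and partner B is `[CH:2]#[C:5]C1OCCO1`, which bears C2 and C5.

Reading the drawing, C7 carries two methyl groups and a double bond to N3, and N3 is joined to the terminal N4, with a formal plus on N3 and a formal minus on N4. On partner B, C2 is the end of the triple bond and still has its hydrogen, while C5 carries a ring of five atoms with two oxygens in it. That ring stays as it is in the product. Two bonds form, C7-C2 and N4-C5, and they close a new ring of five atoms: C7, N3, N4, C5 and C2. C7-N3 drops to a single bond and C2-C5 drops to a double bond. C7 keeps both methyl groups, so it ends up with four single bonds.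

The forecaster judged that trading two pi bonds for two sigma bonds would release a great deal of energy. The forecaster concluded that such a release should place the transition state early, with both forming bonds still long. The forecaster argued that the two methyl groups would make C7 the soft nucleophilic end of the dipole. It expected C7-C2 to come out shorter than N4-C5 at the transition state. The forecaster reasoned that a diazo compound of this kind and a small terminal alkyne should keep the barrier down, counted from their weakly bound complex. The forecaster guessed a figure for that barrier and one for each forming bond.

Now the calculation. The setting, unless another is named: electronic energy with zero-point energy, ωB97M-V/def2-TZVP//B3LYP-D3(BJ)/def2-SVP, the gas phase, with a barrier measured from the complex of the two partners. For the step as a whole it has a -53.8 kcal/mol reaction energy between the minima at the two ends of the path, in electronic energy with zero-point energy at ωB97M-V/def2-TZVP//B3LYP-D3(BJ)/def2-SVP in the gas phase.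

Next, the orbitals of the two partners. Partner A has the HOMO of partner A at -5.4 eV at B3LYP-D3(BJ)/def2-SVP and the LUMO of partner A at -1.0 eV at B3LYP-D3(BJ)/def2-SVP. Partner B has the HOMO of partner B at -7.3 eV at B3LYP-D3(BJ)/def2-SVP and the LUMO of partner B at 0.6 eV at B3LYP-D3(BJ)/def2-SVP. The gap from the HOMO of partner A to the LUMO of partner B at B3LYP-D3(BJ)/def2-SVP, 6.0 eV, is smaller than the gap from the HOMO of partner B to the LUMO of partner A at B3LYP-D3(BJ)/def2-SVP, 6.3 eV.

For the climb itself the calculation gives a barrier of 15.1 kcal/mol above the complex of the two partners, in electronic energy with zero-point energy at ωB97M-V/def2-TZVP//B3LYP-D3(BJ)/def2-SVP in the gas phase. The blind forecast of 11.0 kcal/mol for the barrier in electronic energy with zero-point energy above the complex of the two partners at ωB97M-V/def2-TZVP//B3LYP-D3(BJ)/def2-SVP in the gas phase turned out 4.1 kcal/mol too low.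

On to the geometry of the saddle point, which has a C7-C2 distance of 2.25 Å at the transition state. The forecast of 2.22 Å for C7-C2 turned out 0.03 Å too short, which counts as a hit. The other new bond comes in with an N4-C5 distance of 2.38 Å. The forecast of 2.45 Å for N4-C5 turned out 0.07 Å too long, which counts as a hit. For scale, the closed ring has a C7-C2 distance of 1.50 Å at the product end of the path and an N4-C5 distance of 1.43 Å.

Now charges and bond orders. The charges are IAO charges and the bond orders are of Wiberg's kind, in the IAO basis, at B3LYP-D3(BJ)/def2-SVP. The carbon end of partner A has C7 with a charge of -0.05 e at the reactant end of the path, then C7 with a charge of 0.04 e at the transition state. Its nitrogen end has N4 with a charge of -0.20 e at the reactant end of the path, then N4 with a charge of -0.11 e at the transition state. On partner B the terminal carbon has C2 with a charge of -0.22 e at the reactant end of the path, then C2 with a charge of -0.24 e at the transition state. Its neighbour has C5 with a charge of -0.06 e at the reactant end of the path, then C5 with a charge of -0.11 e at the transition state.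

Along the path the bonds change in one stage. The saddle point has a bond order of 0.28 for C7-C2 at the transition state and a bond order of 0.22 for N4-C5. The bond order of N4-C5 at the transition state, 0.22, is smaller than that of C7-C2, 0.28. The bonds already present in the partners show a bond order of 1.29 for C7-N3 at the transition state, a bond order of 2.59 for C2-C5 and a bond order of 2.29 for N3-N4.

How far have the new bonds come? C7-C2 has made 28% of its change in bond order, and N4-C5 has made 20% of its change in bond order. The two forming bonds have made 24% of their change in bond order on average. The blind forecast that the transition state would be early holds: the saddle point is early.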